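Two bonds to account for in `c1(c(C2CCNCC2)on[c:3]1[O-:6])[C@@H](Br)c1ccc2c(c1)cccc2.C([CH2:7][Br:1])=C>>c1c2c(ccc1)ccc(c2)[C@H](Br)c1[c:3](noc1C1CCNCC1)[O:6][CH2:7]C=C.[Br-:1]`: O6-C7 forms and C7-Br1 breaks. What happens here is a displacement of halide from an alkyl halide by an aryloxide. I read the substrate now. O6 carries the formal negative charge and sits on C3, a ring carbon bonded to the ring nitrogen. The ring carbon next to C3 bears a side chain: one carbon with a second bromine and a naphthyl group. The drawn product keeps that bromine. So only Br1 is lost. The same substrate also carries a saturated six-membered ring with a nitrogen in it, far from nothing I can rank, so I leave it alone. I turn to the allyl bromide. C7 is a methylene carbon, and it bears Br1 and a vinyl group.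

That gives me my list of open questions. How long are the two bonds at the saddle point? How do O6, C7 and Br1 stand to each other there? What are the bond orders? Which partner gives electrons? How high does the barrier lie?

For scale, I note C7-Br1 of length 1.98 Å at the path's reactant end and O6-C7 at 1.45 Å at the product end of the path. The saddle point shows 2.11 Å for O6-C7 and 2.44 Å for C7-Br1 at the saddle. The three atoms stand with O6-C7-Br1 at 165° at the transition state.

I move on to the bonding. For the bonding, GFN2-xTB supplied charges and Wiberg bond orders. The saddle point has O6-C7 with a bond order of 0.25 at the saddle and C7-Br1 with a bond order of 0.50. O6 has another bond to ask about, and the computation finds O6-C3 with a bond order of 1.33.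

Which partner gives electrons? The substrate has given up charge at the transition state, and the allyl bromide has taken up charge at the transition state.

One question remains: the height.

Behind both geometries and energies stands OrbMol v2 (a neural network potential). For the energy, the scale is gas-phase free energy (low modes after Grimme, 298 K, 1 atm), from the complex of both partners, if nothing else is said. The step has a 15.2 kcal/mol barrier. The path was followed from a single initial conformer. The potential imitates ωB97M-V/def2-TZVPD.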